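`C[C:2]1=[CH:5][C@@H:3]2[C:11](=O)[O:6][C@H:9]1[C:7](Br)=[C:4]2C`

Keep your eye on two bonds, C3-C11 and C9-O6, as you read this reaction from left to right: `C[C:2]1=[CH:5][C@@H:3]2[C:11](=O)[O:6][C@H:9]1[C:7](Br)=[C:4]2C>>C[c:2]1[cH:5][cH:3][c:4](C)[c:7](Br)[cH:9]1.O=[C:11]=[O:6]`. Both break, and nothing new forms between atoms that were apart. What are you looking at on the left? The reactant `C[C:2]1=[CH:5][C@@H:3]2[C:11](=O)[O:6][C@H:9]1[C:7](Br)=[C:4]2C` is a bicycle with two bridgehead carbons, C3 and C9, each carrying one hydrogen. Three bridges of two atoms join them: C5 and C2, C4 and C7, and C11 and O6. Now count the ring made by the two carbon bridges and the bridgeheads: six carbons, C2, C5, C3, C4, C7 and C9. And on the right? You have `Cc1ccc(C)c(Br)c1`, a benzene ring with one bromine and two methyl groups, beside `O=C=O`, carbon dioxide.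

The step drawn here, read from left to right, is a retro-Diels-Alder loss of carbon dioxide from the bicyclic adduct of a 2-pyrone and an alkyne.

Walk through the changes atom by atom. At C3, the bond to the carbonyl carbon C11 breaks. At C9, the bond to the ring oxygen O6 breaks. The bridge of C11 and O6 leaves as one molecule, the carbonyl oxygen still on C11, and O6-C11 rises to a double bond. What happens in the ring of six carbons? C3-C5, C3-C4, C2-C9 and C9-C7, all single bonds in the reactant, gain double-bond character. C5-C2 and C4-C7, the two double bonds of the reactant, end up as bonds of the benzene ring, where all six ring bonds are drawn alike.

What does this molecule carry around those bonds? C2, right next to the bridgehead C9, bears a methyl group. C4, right next to the bridgehead C3, bears the other methyl group. C7, also next to C9, bears the bromine. C5 bears a hydrogen, as do C3 and C9. Read around the product ring and you find the two methyl groups, on C2 and C4, para to each other, with the bromine on C7 ortho to the methyl group on C4. C3 and C9 are stereocentres in the reactant, and the product has none.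

A bond's progress is the share made of its change in Wiberg bond order from end to end of the path; the energies, electronic, in the gas phase, at B3LYP-D3(BJ)/def2-SVP, count from the minimum at the reactant end of the path.

The barrier comes to 16.3 kcal/mol, the reaction energy to -49.7 kcal/mol.

The saddle point in numbers: C3-C11 1.74 Å (bond order 0.66) and C9-O6 1.95 Å (bond order 0.44).

At the saddle point the two breaking bonds have come 40% of their way on the mean; its class, 372 steps computed alike, has a median of 39%, with eight of ten from 36% to 41%: this step lies at the upper edge of that span, within a point of its end.

Cut in two at their median reaction energy, -53.4 kcal/mol, these steps stand so: the more downhill half has its saddle points at a median of 39%, the other half at 39%: within a point of each other: in this class the two halves do not part; this step is of the less downhill half.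

Beside two other classes computed alike, from the most downhill on, each with its median reaction energy and the median of how far the bonds have come at its saddle points: this step's class, 372 steps: -53.4 kcal/mol, 39%; a [2,3]-sigmatropic rearrangement of an allylic sulfoxide or selenoxide (the Mislow-Evans type), 97 steps: -10.3 kcal/mol, 45%; a 1,5-shift of an acyl group between the two oxygens of an enol ester of a 1,3-dicarbonyl compound, 213 steps: +0.2 kcal/mol, 50%.

Of every 100 steps of this step's class 0 have the bond in C3-C11's place further along at the saddle point, 83 the one in C9-O6's place, and in 17 the two are level or no call can be made; in this step C9-O6 is the further along.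

On a next step of this step's class allow for 3 points to either side of the class's median: eight of ten or more of its steps lie within that. At the more reliable ωB97M-V/def2-TZVP the median reaction energy for the [2,3]-sigmatropic rearrangement of an allylic sulfoxide or selenoxide would be about -1 kcal/mol in place of -10.3 kcal/mol. In solution an allylic sulfoxide is as a rule more stable than its sulfenate, so that rearrangement usually runs slightly uphill.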